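Start with what the drawings give: `O=[C:6]=[C:2](F)F.COC(OC)[C:5]#[C:8]C(F)(F)F>>COC(OC)[C:5]1=[C:8](C(F)(F)F)[C:2](F)(F)[C:6]1=O` for one member and `O=[C:6]=[C:2](F)F.FC(F)(F)O[C:5]#[C:8]C(F)(F)F>>O=[C:6]1[C:2](F)(F)[C:8](C(F)(F)F)=[C:5]1OC(F)(F)F` for the other. The ketene partner is the same in both: C2 carries the two fluorines, C6 the oxygen. The alkyne has a trifluoromethyl group on C8 in both. The group on C5 is what varies. In the dimethoxymethyl member C5 is bonded to a carbon bearing two methoxy groups; in the trifluoromethoxy member C5 is bonded to an oxygen, and a trifluoromethyl group sits on that oxygen. C2-C8 and C6-C5 are the new bonds. The product is a four-membered ring. So the change sits directly on a reacting atom, one that gains a bond, and right next to C8, the other alkyne carbon, which gains a bond too.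

What does the swap on C5 do to the barrier? Does the bond at C5 answer to it, and does anything reach the bond at C8?

A note on the energies: here the level is ωB97M-V/def2-TZVP//B3LYP-D3(BJ)/def2-SVP in the gas phase, energies are told in electronic energy and a barrier is measured from the complex of the two partners, save where something else is named. Now the barrier itself: from the trifluoromethoxy member to the dimethoxymethyl member the barrier in electronic energy above the complex of the two partners at ωB97M-V/def2-TZVP//B3LYP-D3(BJ)/def2-SVP in the gas phase goes down by 1.4 kcal/mol, from 17.0 kcal/mol to 15.6 kcal/mol.

On to the two transition states. The bond to ask about is the one at the varied carbon, C6-C5, and the comparison of the two members is direct: C6-C5 at the transition state of the trifluoromethoxy member, 2.01 Å, is longer than that bond at the transition state of the dimethoxymethyl member, 1.97 Å. Another convention for my later self: the bond orders are of Wiberg's kind, in the IAO basis, at B3LYP-D3(BJ)/def2-SVP.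

Inside each member, which of the two new bonds has come further? At the transition state of the trifluoromethoxy member, C2-C8 is less advanced than C6-C5, with 2.84 Å for C2-C8 and 2.01 Å for C6-C5 at the transition state of the trifluoromethoxy member. C6-C5 is further along than C2-C8 at the transition state of the dimethoxymethyl member, with 2.82 Å for C2-C8 and 1.97 Å for C6-C5 at the transition state of the dimethoxymethyl member.

Then the bond at C8 and the overall progress, set side by side: the two members are about the same in the C2-C8 distance, the mean share of their change in bond order that the two forming bonds have made and the synchronicity, all at the transition state. And the position of the saddle point along the path? The transition state is early in both members.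

Where does the step end, once the ring is closed? The reaction energy in electronic energy between the minima at the two ends of the path at ωB97M-V/def2-TZVP//B3LYP-D3(BJ)/def2-SVP in the gas phase for the trifluoromethoxy member, -78.5 kcal/mol, is lower than that for the dimethoxymethyl member, -68.7 kcal/mol.

One more look at the same two saddle points, for the record: the calculation comes to a barrier for the trifluoromethoxy member of 14.0 kcal/mol in electronic energy above the complex of the two partners at B3LYP-D3(BJ)/def2-SVP in the gas phase. Beside it stands a barrier for the dimethoxymethyl member of 12.3 kcal/mol in electronic energy above the complex of the two partners at B3LYP-D3(BJ)/def2-SVP in the gas phase.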